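Look at the bonds in `C/[CH:1]=[C:5](/C(=[OH+])[CH:9]=[CH2:2])C(F)(F)F>>C[C@@H:1]1[CH2:2][CH+:9]C(O)=[C:5]1C(F)(F)F`. One bond has to be made, C2-C1, and none has to be broken outright. C5-C1 drops to a single bond, and C2-C9 drops to a single bond. As drawn, from left to right, this step is a Nazarov cyclisation.

Now read the reactant with me, atom by atom. C1 carries a methyl group and one hydrogen, and it is double-bonded to C5. C5 carries the trifluoromethyl group. C5 is also joined to the carbon that bears the protonated oxygen, and the formal positive charge of the reactant stands on that oxygen. The same carbon holds C9 on its other side. C9 is double-bonded to C2, and C2 is a methylene end with two hydrogens.

Now cross over to the other side of the arrow. The product holds a five-membered ring. C2-C1 closes it, so C2 is now a ring methylene, and C1 is a stereocentre that still carries its methyl group. The oxygen is a hydroxyl group on a ring carbon, and that carbon is double-bonded to C5. The trifluoromethyl group stays on C5. The formal positive charge now stands on C9, which has one hydrogen.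

You will need two conventions for the path. Unless something else is named, an energy here is an electronic energy at B3LYP-D3(BJ)/def2-SVP in the gas phase, and a barrier is counted from the minimum at the reactant end of the path. Charges are IAO charges and bond orders are Wiberg bond orders in the IAO basis.

Keep your eye on the new bond, C2-C1. At 2% of the stretch of the path in which the bonds change the electronic energy at B3LYP-D3(BJ)/def2-SVP in the gas phase is 7.6 kcal/mol above the minimum at the reactant end of the path, with C2-C1 at 2.67 Å (bond order 0.08). Now look at the pair C2 and C1 again, at a second point of the path. At 50% of the stretch of the path in which the bonds change the electronic energy at B3LYP-D3(BJ)/def2-SVP in the gas phase is 18.3 kcal/mol above the minimum at the reactant end of the path, with C2-C1 at 2.11 Å (bond order 0.38).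

At 50% of that stretch the path is not yet at its end: the energy there lies 16.8 kcal/mol above the minimum at the product end of the path. The calculation gives a 1.5 kcal/mol reaction energy in electronic energy between the minima at the two ends of the path at B3LYP-D3(BJ)/def2-SVP in the gas phase.

Where does the transition state lie? The transition state comes at 56% of the stretch of the path in which the bonds change. How far has the bond change come at that saddle point? Judged by how far the bond change has come at the transition state, 46% (under 40% early, over 60% late), the transition state is central; the per cent of the stretch says where it lies on the way, which is another measure. And where in the stretch does C2-C1 reach the midpoint of its change? C2-C1 reaches half of its change at 59% of the stretch of the path in which the bonds change. Along the path the bonds change in one stage.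

So how high is the climb from the reactant? The calculation finds an 18.6 kcal/mol barrier in electronic energy above the minimum at the reactant end of the path at B3LYP-D3(BJ)/def2-SVP in the gas phase. Right beside it stands an 18.6 kcal/mol barrier in electronic energy above the minimum at the reactant end of the path at ωB97M-V/def2-TZVP//B3LYP-D3(BJ)/def2-SVP in the gas phase.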